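Here is the step, `CC(C)(C1OCCO1)[C:9]#[CH:6].C[S:1][OH:5]>>CC(C)(C1OCCO1)[C:9](=[CH2:6])[S@:1](C)=[O:5]`: which bonds have to be made, which have to be broken, and what stands on each side?

Two bonds have to be made, C6-H5 and C9-S1, and one has to break, O5-H5. As drawn, from left to right, this step is a syn addition of a sulfenic acid to an alkyne over five centres, giving the vinyl sulfoxide. On the left stands the alkyne `[CH:6]#[C:9]C(C)(C)C1OCCO1`. Its C6 is the terminal carbon and carries one hydrogen, while C9, the inner alkyne carbon, is bonded to a carbon bearing two methyl groups. That same carbon is also bonded to the acetal carbon of a dioxolane ring. The dioxolane ring has five members: two oxygens, two methylene carbons and the acetal carbon. The partner is the sulfenic acid `C[S:1][OH:5]`, in which S1 carries a methyl group and O5, and O5 carries H5. On the right stands the vinyl sulfoxide `[CH2:6]=[C:9]([S@:1](C)=[O:5])C(C)(C)C1OCCO1`. C6 is now a methylene end with two hydrogens, its original one and the former H5. C9 has three neighbours there: C6, S1 and the carbon with the two methyl groups. C6-C9, a triple bond on the left, is a double bond here. S1 carries the methyl group, O5 and C9, and is drawn as a stereocentre with a defined configuration. The sulfur-oxygen bond, single in the acid, is drawn double in the sulfoxide.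

Only the level of the energy changes: the geometries are those of B3LYP-D3(BJ)/def2-SVP; all energies are electronic energies in the gas phase; by reaction energy is meant the difference between the separate, relaxed molecules of the two sides. From B3LYP-D3(BJ)/def2-SVP to ωB97M-V/def2-TZVP this step's reaction energy goes from -27.6 kcal/mol to -29.4 kcal/mol: the reaction energy shifts by -1.8 kcal/mol. In this class, with 289 steps counted, the shift has its median at -4.4 kcal/mol; -5.1 kcal/mol to -2.8 kcal/mol holds eight of ten; this step is among those counted and lies over that span. For a further step of this class, the class's rule gives its reaction energy at ωB97M-V/def2-TZVP as the one at B3LYP-D3(BJ)/def2-SVP less 4.4 kcal/mol; the margin is 1.6 kcal/mol, as far as that span reaches from the median; that margin is on the change of level alone. For this step the rule yields -27.6 kcal/mol less 4.4 kcal/mol, that is -32.0 kcal/mol, where ωB97M-V/def2-TZVP gives -29.4 kcal/mol; 2.6 kcal/mol apart, outside the margin.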